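Two bonds change in `[Cl:7][c:9]1sc2nc(cn2n1)-c1ccc(Cl)cc1.c1ccc[n-:5]1>>c1c[n:5](cc1)-[c:9]1nn2c(s1)nc(-c1ccc(Cl)cc1)c2.[Cl-:7]`: C9-N5 forms and C9-Cl7 breaks. What happens here is an attack by an anion on an aromatic carbon that bears a halogen.

What surrounds the reacting atoms? C9 is a carbon of a five-membered ring that also holds two nitrogens and a sulfur, and C9 is bonded to one of those nitrogens, to the sulfur and to Cl7. That ring shares an edge with a second five-membered ring. The second ring carries a benzene ring, and the benzene ring bears another chlorine, which keeps its bond on both sides of the arrow.

N5 is the one nitrogen of the pyrrolide, a five-membered ring with a negative formal charge on N5. On the left of the arrow N5 has no bond to the substrate. On the right, Cl7 stands alone as chloride, and N5 joins the pyrrole ring to C9.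

How long is C9-Cl7 in the substrate, and how long are the two changing bonds at the transition state? The substrate comes with C9-Cl7 measuring 1.70 Å at the path's reactant end. The saddle point shows lengths of 2.24 Å for C9-N5 and 1.72 Å for C9-Cl7 at the saddle. On the other side of the arrow stands C9-N5 measuring 1.38 Å at the product end of the path.

Bond orders (Wiberg) and charges were taken from GFN2-xTB. What bond orders go with the two lengths at the transition state? The computation yields a bond order of 0.27 for C9-N5 at the saddle, beside a bond order of 0.99 for C9-Cl7.

Which partner gives electrons, and which takes them up? The pyrrolide has given up charge at the transition state, and the substrate has taken up charge at the saddle point.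

How high is the barrier of this step? Gas-phase electronic energy is meant, counted from the complex of both partners, unless said otherwise. Both energies and geometries were computed with OrbMol v2, which is a neural network potential. Computed for the step is a barrier of 1.4 kcal/mol. The barrier comes from one initial conformer.

Where does the energy stand once Cl7 has left C9 and N5 is bonded there? The step as a whole has a -44.6 kcal/mol reaction energy, from one end of the path to the other, the products staying together as one complex. The potential mimics ωB97M-V/def2-TZVPD. A shift fitted to DFT on steps of this kind lowered the energy of the saddle point by three tenths of a kcal/mol.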